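`COc1ccc(-[n:6]2[n:8][cH:5][n:3][n:2]2)cc1>>COc1ccc([N-:6][N+:8]#[CH:5])cc1.[N:3]#[N:2]`

`c1cncc(-[n:6]2[n:8][cH:5][n:3][n:2]2)c1>>c1cncc([N-:6][N+:8]#[CH:5])c1.[N:3]#[N:2]`

The two reactions shown share their class: either one, taken from left to right as drawn, is a loss of dinitrogen from a 2-substituted tetrazole to a nitrile imine.

The 4-methoxyphenyl member and the 3-pyridyl member each have one molecule on the left-hand side, with a five-membered ring of four nitrogen atoms and one carbon atom, and two molecules on the right-hand side. The ring on the left runs from N6 through N8, C5, N3 and N2 back to N6. On the right stand dinitrogen, made up of N2 and N3, and an open chain of N6, N8 and C5. The bonds C5-N3 and N6-N2 are gone, and the ring is open. N2 and N3 are joined by a triple bond, as are N8 and C5; no pair of atoms is bonded on the right that is unbonded on the left. The chain bears a formal negative charge on N6 and a formal positive charge on N8. The group that differs between the members is the one on N6: 4-methoxyphenyl in one, 3-pyridyl in the other. On both sides it sits directly on N6, an atom whose bond to N2 breaks. The methoxy group stands on the ring carbon opposite the carbon bound to N6, and the nitrogen of the 3-pyridyl ring is separated from that carbon by one ring carbon.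

Either member's reaction energy is a difference between the separate, relaxed molecules of the two sides: right-hand side less left-hand side; what is compared throughout is the electronic reaction energy in the gas phase; reaction energies are ranked with their signs, the more negative being the lower, and not ranked at 1.0 kcal/mol or less apart; the four numbers rest on the structures optimised at B3LYP-D3(BJ)/def2-SVP. The 4-methoxyphenyl member's reaction energy at B3LYP-D3(BJ)/def2-SVP amounts to 22.2 kcal/mol, the 3-pyridyl member's to 20.4 kcal/mol, so that the 3-pyridyl member lies 1.8 kcal/mol lower. For the reaction energy at ωB97M-V/def2-TZVP the calculation returns 22.9 kcal/mol for the 4-methoxyphenyl member and 21.1 kcal/mol for the 3-pyridyl member, so that the 3-pyridyl member lies 1.8 kcal/mol lower. The 3-pyridyl member's reaction energy less the 4-methoxyphenyl member's equals the energy of an exchange on paper, in which the 3-pyridyl member's reaction runs forwards and the 4-methoxyphenyl member's backwards. On going from B3LYP-D3(BJ)/def2-SVP to ωB97M-V/def2-TZVP the reaction energy of the 4-methoxyphenyl member shifts by +0.7 kcal/mol, the one of the 3-pyridyl member by +0.7 kcal/mol: the difference stays at -1.8 kcal/mol, the same to the tenth. From 46 reactions of this class 46 pairs were formed and counted: signs aside, the median is 0.7 kcal/mol for a reaction energy's shift and 0.6 kcal/mol for a difference's change, and 1.1 kcal/mol bounds the change in eight pairs out of ten; 29 pairs can be ranked at B3LYP-D3(BJ)/def2-SVP, and at ωB97M-V/def2-TZVP the ranking is unchanged in 23, reversed in none and lost, as too close, in 6; this pair was itself counted for the class. For a pair of the class that was not counted, carry the difference at B3LYP-D3(BJ)/def2-SVP over unchanged; eight times out of ten the difference at ωB97M-V/def2-TZVP lies within 1.1 kcal/mol of that; of the 29 ranked pairs the ranking survives in 23; single reaction energies are shifted more, but less than twice as much: 0.7 kcal/mol against 0.6 kcal/mol in the median; the counts compare one setting with the other and give no verdict on either level. The rule holds exactly here: the difference is the same to the tenth at both settings; the 3-pyridyl member stays the lower member, at B3LYP-D3(BJ)/def2-SVP and at ωB97M-V/def2-TZVP.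

How often such an estimate holds was counted on some computed cases of the class; for further cases it may hold less often.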